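`C1(CC1)C[NH:6][c:1]1ccc(S(C)(=O)=O)[cH:5][c:7]1-[c:4]1[cH:2]n(C)c2[c:3]1cc[nH]c2=O`

Look first at the rings: a benzene ring and a fused pair, one five-membered and one six-membered, held together by the single bond C7-C4. That is compound P, `C1(CC1)C[NH:6][c:1]1ccc(S(C)(=O)=O)[cH:5][c:7]1-[c:4]1[cH:2]n(C)c2[c:3]1cc[nH]c2=O`. Behind the energies and geometries stands OrbMol v2, a neural network potential. On the benzene ring you find a methylsulfonyl group opposite C1, and the nitrogen on C1 carries a cyclopropylmethyl group. In the fused pair, the five-membered ring holds a nitrogen with a methyl group, and the six-membered ring holds a carbonyl group beside a ring nitrogen with its hydrogen. Now turn to the axis itself: what flanks it? Of the four atoms beside the axis of compound P, C5 bears a hydrogen, C1 bears a nitrogen substituent, C2 bears a hydrogen and C3 belongs to a fused ring. The step, each time, is the passage of two linked aromatic rings through one plane. What meets what on the way? Going through the plane brings C1 of compound P past C2 and C5 past C3. How far does the ring travel? The angle between the two ring planes of compound P moves from about 50° through 11° at the transition state to about 50°. Where do the atoms come nearest? Where C1 of compound P passes C2, the nearest approach is H6···H2 at 1.80 Å.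

Compound Q, `c1c(Cl)c(ccc1C(=O)[NH:9][c:14]1ccc[cH:13][c:11]1-[c:12]1[cH:10]cnc2c(C(NCc3ccc(cc3)F)=O)cn[n:16]21)Cl`, is your second case. Its rings are again a benzene ring and a fused pair, but here the pair shares the nitrogen N16, the six-membered ring holds a second nitrogen, and the five-membered ring holds a third. C12 sits directly beside N16 and is bonded to C11 of the benzene ring. The nitrogen N9 on the benzene ring belongs to an amide with a dichlorobenzoyl group, and the five-membered ring carries a second amide ending in a fluorobenzyl group. Which neighbours guard this axis? Of the four atoms beside the axis of compound Q, C13 bears a hydrogen, C14 bears a nitrogen substituent, C10 bears a hydrogen and N16 belongs to a fused ring. Going through the plane brings C14 of compound Q past C10 and C13 past N16. The twist about C11-C12 of compound Q moves from about 65° through 4° at the transition state to about 55°. Where C14 of compound Q passes C10, the nearest approach is N9···H10 at 2.13 Å.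

Compound R, `c1[c:25](-[c:20]2c(C(=O)OC)[nH][cH:18][c:24]2-[c:19]2[c:23]3c(cc(c(Cl)[cH:17]3)Cl)[nH][cH:22]2)c2c(ccc(Cl)c2)[nH]1`, is built differently. A central pyrrole ring bears a methyl ester on the carbon beside its ring nitrogen, and the bond C19-C24 ties it to the five-membered ring of an indole with chlorines on its benzene half. Here, then, two five-membered rings meet at the axis. A second indole, with one chlorine, sits on the pyrrole as well. Of the four atoms beside the axis of compound R, C20 bears an aryl ring, C18 bears a hydrogen, C23 belongs to a fused ring and C22 bears a hydrogen. At the saddle point C23 of compound R faces C18 and C22 faces C20. The twist of one ring against the other of compound R moves from about 50° through 6° at the transition state to about 40°. Where C23 of compound R passes C18, the nearest approach is H17···H18 at 1.98 Å. The group joined through C20-C25 of compound R turns as well.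

Set the three drawings side by side and ask the real question: how do the barriers rank? Counting starts at the first minimum, with gas-phase electronic energy. You find a saddle point 8.8 kcal/mol above the start for compound P. Next comes a saddle point 15.1 kcal/mol above the start for compound Q, and the last drawing gives a barrier of 3.5 kcal/mol for compound R. Each barrier comes from one starting conformer only. What about the far side of each turn? End minus start of compound P is 0.2 kcal/mol, too little to call one the lower. The potential was trained to match ωB97M-V with def2-TZVPD. The second minimum of compound Q sits 4.3 kcal/mol above the first. Each molecule has one located saddle point here, and others may exist. Counted from the start, the final form of compound R is 2.5 kcal/mol higher. The barriers rise in the order compound R, compound P, compound Q. Does that order belong to the axis alone? The molecules differ in more than the groups beside the axis.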